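Every bond to be made or broken here lies between labelled atoms of `C[C@@:5]1(c2ccoc2)[CH2:3][C:6](=O)[O:8]1>>C[C:5](c1ccoc1)=[O:8].O=[C:6]=[CH2:3]`. As drawn, from left to right, this step is a [2+2] cycloreversion of a beta-lactone to a ketene and a carbonyl compound. On the left stands `C[C@@:5]1(c2ccoc2)[CH2:3][C:6](=O)[O:8]1`, a beta-lactone with a four-membered ring of three carbons and one oxygen. Going round it, C5 is bonded to C3, C3 to C6, C6 to O8 and O8 back to C5. C3 is a methylene carbon, and C6 is the carbonyl carbon of the lactone, with an unlabelled oxygen doubly bonded to it. C5 carries a methyl group and a furan ring, attached through a furan carbon one atom removed from the furan oxygen, and C5 is drawn as a stereocentre. On the right stand two separate molecules. One is `C[C:5](=[O:8])c1ccoc1`, a methyl ketone in which C5 is the carbonyl carbon bearing the furan ring and O8 is the carbonyl oxygen. The other is `[CH2:3]=[C:6]=O`, ketene, with C3 as its methylene end and C6 as the carbon between its two double bonds. C3-C5 and O8-C6 break, and the ring comes apart into these two molecules. C5-O8 rises to a double bond. C3-C6 rises to a double bond. C5 carries no stereo mark in the ketone. The two levels differ in how the energy is computed, not in the structures: the geometries are those of B3LYP-D3(BJ)/def2-SVP; by reaction energy is meant the difference between the separate, relaxed molecules of the two sides; all energies are electronic energies in the gas phase. This step's reaction energy reads 24.8 kcal/mol at B3LYP-D3(BJ)/def2-SVP and 18.7 kcal/mol at B3LYP-D3(BJ)/def2-TZVP, a shift of -6.1 kcal/mol. Within the class, over 167 counted steps, shifts run from -7.3 kcal/mol to -5.4 kcal/mol in eight cases of ten, with a median of -5.9 kcal/mol; this step, one of those counted, lies inside that span. With a further step of this class in hand, the reaction energy at B3LYP-D3(BJ)/def2-TZVP is estimated as the one at B3LYP-D3(BJ)/def2-SVP less 5.9 kcal/mol, allowing 1.4 kcal/mol, as far as that span reaches from the median; the margin tells how well the one level can stand in for the other in this class, not how accurate either is. For this step the rule yields 24.8 kcal/mol less 5.9 kcal/mol, that is 18.9 kcal/mol, where B3LYP-D3(BJ)/def2-TZVP gives 18.7 kcal/mol; the difference, 0.2 kcal/mol, is inside the margin. With the geometries unchanged, a better level, ωB97M-V/def2-TZVP, gives this step a reaction energy of +26.1 kcal/mol.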